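`CC(C)(C)c1cc[c:5]([N:6]=[N+:4]=[N-:3])[n:2]c1`

On the pyridine ring of the reactant, the azide group stands on C5, and C5 is bonded directly to the ring nitrogen N2. The azide chain runs from C5 through N6 and N4 to its terminal nitrogen N3, while a tert-butyl group sits on the ring carbon para to C5. The step as drawn is `CC(C)(C)c1cc[c:5]([N:6]=[N+:4]=[N-:3])[n:2]c1>>CC(C)(C)c1cc[c:5]2[n:6][n:4][n:3][n:2]2c1`. The step drawn here, read from left to right, is an azide-tetrazole ring closure. The new bond N2-N3 forms, and no bond is drawn as broken. The product carries a five-membered ring fused to the six-membered one.

From the structures one would expect the ring to hold the azide beside N2, so that the reacting ends should start out well placed. The forecaster reasoned that the azide would still have to bend from its linear shape and rotate to bring N3 toward N2. The forecaster thought the lone pair of N2 would have to aim at a weakly electrophilic terminus. The forecaster judged that these demands would set the height of the barrier. For the energy of the whole step, the forecaster reasoned that a new bond and a delocalized five-membered ring should outweigh the loss of the cumulated azide bonds. It expected some cost at the pyridine ring through the bridging nitrogen and in the bicyclic system. The forecaster concluded that the fused product would lie below the azide on balance.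

As for the energies, unless something else is named, an energy here is an electronic energy at ωB97M-V/def2-TZVP on geometries from B3LYP-D3(BJ)/def2-SVP in the gas phase, and a barrier is counted from the reactant at its lowest located minimum. The closure of the ring meets a barrier in electronic energy above the reactant at its lowest located minimum at ωB97M-V/def2-TZVP//B3LYP-D3(BJ)/def2-SVP in the gas phase that comes to 19.6 kcal/mol. On the height of that climb, the blind forecast of 24.0 kcal/mol for the barrier in electronic energy above the reactant at its lowest located minimum at ωB97M-V/def2-TZVP//B3LYP-D3(BJ)/def2-SVP in the gas phase came out 4.4 kcal/mol too high.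

The same saddle point and minima can be carried to other levels, and the barrier in electronic energy above the reactant at its lowest located minimum in the gas phase, always with the saddle point and the minima on both sides as optimised at B3LYP-D3(BJ)/def2-SVP, comes to 20.0 kcal/mol at B3LYP-D3(BJ)/def2-SVP, 19.9 kcal/mol at B3LYP-D3(BJ)/def2-TZVP, 20.4 kcal/mol at ωB97X-D/6-311+G(d,p) and 19.6 kcal/mol at ωB97M-V/def2-TZVP. The first comparison stays with one functional: in electronic energy in the gas phase, the change from B3LYP-D3(BJ)/def2-SVP to B3LYP-D3(BJ)/def2-TZVP//B3LYP-D3(BJ)/def2-SVP moves the barrier, counted from the reactant at its lowest located minimum, by 0.1 kcal/mol, which counts as about the same. The second changes functional and basis set: in electronic energy in the gas phase, the change from B3LYP-D3(BJ)/def2-SVP to ωB97X-D/6-311+G(d,p)//B3LYP-D3(BJ)/def2-SVP moves the barrier, counted from the reactant at its lowest located minimum, by 0.4 kcal/mol, which counts as about the same.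

The step leads to the fused product `CC(C)(C)c1ccc2nnnn2c1`. The path has a reaction energy of 0.1 kcal/mol in electronic energy between the minima at the two ends of the path at B3LYP-D3(BJ)/def2-SVP in the gas phase. It also has a reaction energy of -5.8 kcal/mol in electronic energy between the minima at the two ends of the path at ωB97M-V/def2-TZVP//B3LYP-D3(BJ)/def2-SVP in the gas phase. The calculation adds a reaction energy of -5.8 kcal/mol in electronic energy between the separate, relaxed molecules of the two sides at ωB97M-V/def2-TZVP//B3LYP-D3(BJ)/def2-SVP in the gas phase. The blind forecast of -5.0 kcal/mol for the reaction energy in electronic energy between the separate, relaxed molecules of the two sides at ωB97M-V/def2-TZVP//B3LYP-D3(BJ)/def2-SVP in the gas phase came out 0.8 kcal/mol too high, which counts as a hit.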